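`C[CH:5]=[C:9]=O.CC(C)(C)OC[CH:1]=[O:4]>>CC(C)(C)OC[C@@H:1]1[C@@H:5](C)[C:9](=O)[O:4]1`

`O=[C:9]=[CH:5]Br.CC(C)(C)OC[CH:1]=[O:4]>>CC(C)(C)OC[C@@H:1]1[C@@H:5](Br)[C:9](=O)[O:4]1`

As drawn, from left to right, either reaction is a [2+2] cycloaddition of a ketene with a carbonyl compound to a beta-lactone.

One group changes between the two structures: C5 carries a methyl group in the methyl member and a bromine atom in the bromo member. Each ketene is a chain of C5, C9 and a terminal oxygen, with C9 doubly bonded to both neighbours; C5 holds one hydrogen besides the varied group. Both members use the same aldehyde. C1 is its carbonyl carbon and O4 the carbonyl oxygen; C1 also holds one hydrogen and a methylene that leads through an ether oxygen to a tert-butyl group.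

Same bond changes in both members. C5-C1 forms, joining the substituted ketene end to the aldehyde carbon. C9-O4 forms, joining the central ketene carbon to the aldehyde oxygen. C5-C9 drops to a single bond, and C1-O4 drops to a single bond. Note for later: the varied group sits directly on C5, an atom that gains a bond.

Each product is a four-membered ring of three carbons and one oxygen. C9 keeps its double bond to the oxygen outside the ring, C5 keeps its hydrogen and the varied group, and C1 keeps its hydrogen and the ether side chain.

Which barrier is the lower is said only for gaps over 1.0 kcal/mol; no structure is optimised anew for either level: the geometries are those of B3LYP-D3(BJ)/def2-SVP; electronic energy and the gas phase apply to every barrier here; either member's barrier starts from the separated molecules.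

For the methyl member the barrier at B3LYP-D3(BJ)/def2-SVP is 18.6 kcal/mol, for the bromo member it is 14.0 kcal/mol, a gap of 4.6 kcal/mol with the bromo member as the lower.

At ωB97M-V/def2-TZVP, the methyl member has a barrier of 23.5 kcal/mol and the bromo member one of 18.9 kcal/mol; between the two lies a gap of 4.6 kcal/mol, the bromo member being the lower.

The barriers move by +4.9 kcal/mol for the methyl member and by +4.9 kcal/mol for the bromo member between B3LYP-D3(BJ)/def2-SVP and ωB97M-V/def2-TZVP; the gap, the bromo member's barrier less the methyl member's, stays at -4.6 kcal/mol: unchanged to the tenth.

For the 461 pairs counted in this class, which 357 reactions make up, a barrier's move has a median size of 4.7 kcal/mol, a gap's move one of 0.7 kcal/mol, and eight of ten gaps move by no more than 1.5 kcal/mol; among the 338 pairs with a called gap at B3LYP-D3(BJ)/def2-SVP the order is the same at ωB97M-V/def2-TZVP for 306, the other way round for 4 and too close to call for 28; this pair is one of those counted.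

If a further pair of this class is in question, what the gap is at B3LYP-D3(BJ)/def2-SVP serves as the estimate at ωB97M-V/def2-TZVP, and eight of ten stay within 1.5 kcal/mol of that; a single barrier is another matter: its median move, 4.7 kcal/mol, is at least twice the gap's, 0.7 kcal/mol; the 1.5 kcal/mol comes from the spread of the gaps' moves and says nothing of the error of either level.

Here the gap moves by 0.0 kcal/mol, which is within the allowance of 1.5 kcal/mol; the order of the two holds, with the bromo member the lower at B3LYP-D3(BJ)/def2-SVP as at ωB97M-V/def2-TZVP.

How often such an estimate holds was counted on some computed cases of the class; for further cases it may hold less often.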